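Exam question: follow the step `C/[CH:6]=[N+:5](/C)[O-:9].FC(F)(F)[C:7]1=[CH:4]CCC1>>C[C@@H:6]1[N:5](C)[O:9][C@H:4]2CCC[C@@:7]12C(F)(F)F` along its path from the reactant end to the product end, and state how high its barrier stands and where its transition state lies.

Begin with the structures. In `C/[CH:6]=[N+:5](/C)[O-:9]`, C6 carries a methyl group and one hydrogen and is double-bonded to N5; N5 carries a methyl group and O9, with a formal positive charge on N5 and a formal negative charge on O9. In `FC(F)(F)[C:7]1=[CH:4]CCC1`, C7 carries the trifluoromethyl group, C4 carries one hydrogen, and these two carbons share the double bond. That double bond lies inside a ring of five carbons.

Two new bonds must form, C6-C7 and O9-C4, so a ring closes through C6, N5, O9, C4 and C7. In the drawing, C6-N5 drops to a single bond and C7-C4 drops to a single bond. In the product, C7 is bonded to C6, C4, the trifluoromethyl carbon and a ring methylene, while C4 is bonded to O9, C7, a ring methylene and one hydrogen. The methyl groups on C6 and N5 stay where they are.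

As drawn, from left to right, this step is a 1,3-dipolar cycloaddition of a nitrone to an alkene. The ring that holds the reacting double bond sits under the dipole's middle atom, and the group on that ring's reacting carbon points away from that atom.

Energies and bond orders come next. What follows is electronic energy at B3LYP-D3(BJ)/def2-SVP in the gas phase, with each barrier counted from the complex of the two partners, wherever nothing else is named. By bond order is meant the Wiberg bond order in the IAO basis.

The two pairs of atoms to watch along the path are C6 with C7 and O9 with C4. 24% of the way along the stretch of the path in which the bonds change, the electronic energy at B3LYP-D3(BJ)/def2-SVP in the gas phase lies 15.6 kcal/mol above the complex of the two partners; C6-C7 measures 2.62 Å (bond order 0.10), O9-C4 measures 2.32 Å (0.14).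

Where on this stretch does the transition state lie? The transition state is reached at 53% of the stretch of the path in which the bonds change.

How high does that point stand over the two partners? The calculation gives a 22.1 kcal/mol barrier above the complex of the two partners, in electronic energy at B3LYP-D3(BJ)/def2-SVP in the gas phase. Beside it stands a 26.1 kcal/mol barrier above the complex of the two partners, in electronic energy at ωB97M-V/def2-TZVP//B3LYP-D3(BJ)/def2-SVP in the gas phase.

How far have the forming bonds C6-C7 and O9-C4 come there on average? Early or late is judged here by the bond orders: on average the two forming bonds have come 41% of their way at the transition state (early under 40%, late over 60%), which makes it central; the place on the way, in per cent of the stretch, is a second measure. The path runs in one stage.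

The two bonds to read once more are C6-C7 and O9-C4. 98% of the way along the stretch of the path in which the bonds change, the electronic energy at B3LYP-D3(BJ)/def2-SVP in the gas phase lies 5.0 kcal/mol below the complex of the two partners; C6-C7 measures 1.70 Å (bond order 0.89), O9-C4 measures 1.50 Å (0.90).

At 98% of that stretch the path is not yet at its end: the energy there lies 11.4 kcal/mol above the minimum at the product end of the path. The step has a reaction energy that comes to -16.4 kcal/mol between the minima at the two ends of the path, in electronic energy at B3LYP-D3(BJ)/def2-SVP in the gas phase.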